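The bonds to be made in `C/[C:2](C1OCCO1)=[S+:8]\[O-:4].COC(=O)[CH:5]=[CH2:1]>>COC(=O)[C@@H:5]1[C@@:2](C)(C2OCCO2)[S:8][O:4][CH2:1]1` are C2-C5 and O4-C1. The step drawn here, read from left to right, is a 1,3-dipolar cycloaddition of a sulfine (a thiocarbonyl oxide) to an alkene. This sulfine has two forms, and this step starts from the one with the larger group on carbon across from the oxygen; its barrier and reaction energy count from that form alone. The sulfine `C/[C:2](=[S+:8]\[O-:4])C1OCCO1` has a carbon-sulfur double bond, C2-S8, with a formal positive charge on S8; S8 also carries O4, which has a formal negative charge. Besides S8, C2 carries a methyl group and a dioxolane ring, attached through the ring carbon that stands between the two ring oxygens. The alkene `[CH2:1]=[CH:5]C(=O)OC` is methyl acrylate: C5 bears one hydrogen and the methoxycarbonyl group, and C1 is a methylene end of the double bond C5-C1. The new bond C2-C5 joins the carbon of the sulfine to the ester-bearing alkene carbon, and the new bond O4-C1 joins the oxygen of the sulfine to the methylene end. C2-S8 drops to a single bond, and C5-C1 drops to a single bond. At the saddle point the reacting atoms form a ring of five atoms, and the shape is exo, with the methoxycarbonyl group as the reference group, and s-trans. The product `COC(=O)[C@H:5]1[CH2:1][O:4][S:8][C@:2]1(C)C1OCCO1` contains a new oxathiolane ring in which S8 and O4 carry no formal charge. In that product C2 bears the methyl group, the dioxolane ring, S8 and C5; C5 bears its hydrogen, the ester group, C1 and C2; and C1 is a methylene group between C5 and O4. Both C2 and C5 are stereocentres, with the configurations drawn. Measured from the separated molecules, the two barriers share one level, B3LYP-D3(BJ)/def2-SVP, which also gave geometries and harmonic frequencies; each gas counts as ideal, 1 atm, 298.15 K; in this class two molecules meet at the saddle point. The Gibbs free energy of activation is the electronic barrier plus the changes in zero-point energy and thermal enthalpy, plus the entropy term, which is minus the temperature times the change in entropy. +15.4 kcal/mol: that is the correction of this step, whose barrier is 8.8 kcal/mol in electronic energy and 24.2 kcal/mol in free energy. By itself the entropy term is +14.5 kcal/mol: two molecules that moved freely are one unit at the saddle point, and that motion is now vibration. Counted over 491 of the class's steps, the correction has a median of +14.9 kcal/mol; the middle four fifths reach from +14.0 kcal/mol to +15.8 kcal/mol; the step told here lies inside that range. With only the electronic barrier of a further step in hand: add 14.9 kcal/mol, keep 0.9 kcal/mol as margin; at least four of five counted steps lay inside. The rule's answer for this step is 23.7 kcal/mol, the calculated barrier 24.2 kcal/mol; they part by 0.5 kcal/mol: inside the margin. Oxidised sulfur needs a larger basis than def2-SVP. With the geometries unchanged, a better level, ωB97M-V/def2-TZVP, gives this step an electronic barrier of 20.7 kcal/mol.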